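What sits on the reacting atoms in `[CH2:4]=[CH2:6].[H]/N=[C:7](/N)[CH:8]=O>>[H]/N=[C:7](/N)[CH2:4][CH2:6][CH:8]=O`: two nitrogens on C7, a hydrogen and an oxygen on C8, and only hydrogens on C4 and C6. Its class: steps of two public data sets, computed anew, in which bonds between the same elements form, break and change their order in the same pattern. One partner is ethene, `[CH2:4]=[CH2:6]`, with its two methylene ends C4 and C6 joined by a double bond. The other partner, `[H]/N=[C:7](/N)[CH:8]=O`, is built around C7. An imine nitrogen bearing one hydrogen is double-bonded to C7, an amino nitrogen is single-bonded to C7, and a single bond links C7 to the formyl carbon C8. C8 holds one hydrogen and a double bond to oxygen. No atom in either partner carries a formal charge as drawn. Neither nitrogen is a reacting atom, and neither is the oxygen: the carbon-nitrogen double bond and the carbon-oxygen double bond appear on both sides of the drawn reaction.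

Four bonds change in the same step. C6-C8 forms, and C4-C7 forms. C8-C7 breaks. C6-C4 drops to a single bond. Seen from ethene, C4 meets the carbon that bears both nitrogens, and C6 meets the carbon that bears the oxygen. At the saddle point the reacting atoms form a ring of four atoms: C4, C6, C8 and C7. No hydrogen changes its atom anywhere in the drawing. What is new in the product, `[H]/N=[C:7](/N)[CH2:4][CH2:6][CH:8]=O`, is a two-carbon link: C7 now bears C4 where it bore C8, and C8 now bears C6, which leaves the formyl group at one end of an open chain and the two nitrogens on the carbon at the other.

Electronic energies in the gas phase, barriers from the separated molecules; both levels on geometries from B3LYP-D3(BJ)/def2-SVP. 56.4 kcal/mol at M06-2X/def2-TZVP, 58.1 kcal/mol at ωB97M-V/def2-TZVP: this step's barrier moves by +1.7 kcal/mol between the two. That move has a median of +0.1 kcal/mol in its class (189 steps computed alike) and runs from -1.0 kcal/mol to +1.5 kcal/mol in eight of ten: this step lies over the upper end of that span. Between M06-2X/def2-TZVP and ωB97M-V/def2-TZVP the class's median move is small, +0.1 kcal/mol: on a next step of this class computed alike it is the allowance that counts: 1.4 kcal/mol around the barrier at M06-2X/def2-TZVP with the median added, as in eight of ten or more of these steps. This step's own sum, 56.5 kcal/mol, misses its barrier at ωB97M-V/def2-TZVP by 1.6 kcal/mol: more than the allowance; taken as it is, the barrier at M06-2X/def2-TZVP misses that at ωB97M-V/def2-TZVP by 1.7 kcal/mol; this step is one of the 189 steps counted.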